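Let us put the first molecule on the board: `CC[B:4](CC)[CH2:5][C:8](C1OCCO1)=[O:1]`. Boron B4 carries two ethyl groups and sits on the methylene carbon C5. C5 is joined to the carbonyl carbon C8, and C8 bears O1 and a 1,3-dioxolan-2-yl group. Now we draw its partner, `CC[B:4](CC)[CH2:5][C:8](c1ccncc1)=[O:1]`, where C8 bears a 4-pyridyl group instead. The one change sits on C8, right next to both C5 and O1. Written out, the step for our first molecule is `CC[B:4](CC)[CH2:5][C:8](C1OCCO1)=[O:1]>>CC[B:4](CC)[O:1][C:8](C1OCCO1)=[CH2:5]`. We see B4-O1 form and B4-C5 break, while C5-C8 rises to a double bond and C8-O1 drops to a single bond. C8 keeps its three neighbours throughout.

What would one expect from these drawings alone? The forecaster pictured enolate-like character on the O1-C8-C5 unit at the transition state, with partial negative charge spread across it. It reasoned that the group on C8 would tune the barrier through how it handles that charge and how it conjugates with the changing pi system. The 4-pyridyl ring was expected to conjugate with that unit and, mistakenly, to accept charge from it that way: an enolate's charge lies on its ends, O1 and C5, and cannot delocalise into a group on the middle carbon, C8. On the forecaster's premise, that delocalisation should stabilise the transition state more than the reactant. The forecaster thought that the 1,3-dioxolan-2-yl group could not conjugate with the pi system and would give little stabilisation. It reasoned that a weak contact between the ring oxygens and boron would deepen the reactant well and raise the barrier. It expected the 4-pyridyl member to have the lower barrier, and it guessed a size for the gap between the two.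

Here the level is ωB97M-V/def2-TZVP//B3LYP-D3(BJ)/def2-SVP in the gas phase, energies are told in electronic energy and a barrier is measured from the reactant at its lowest located minimum, save where something else is named. The blind forecast that the 4-pyridyl member would have the lower barrier holds: the barrier in electronic energy above the reactant at its lowest located minimum at ωB97M-V/def2-TZVP//B3LYP-D3(BJ)/def2-SVP in the gas phase for the 4-pyridyl member, 8.5 kcal/mol, is lower than that for the 1,3-dioxolan-2-yl member, 14.2 kcal/mol. On the size of the gap, the blind forecast of 2.5 kcal/mol for the gap by which the 4-pyridyl member would lie below the other, both barriers taken in electronic energy above the reactant at its lowest located minimum at ωB97M-V/def2-TZVP//B3LYP-D3(BJ)/def2-SVP in the gas phase, came out 3.2 kcal/mol too small. In the calculation, the barrier in electronic energy above the reactant at its lowest located minimum at ωB97M-V/def2-TZVP//B3LYP-D3(BJ)/def2-SVP in the gas phase of the 1,3-dioxolan-2-yl member lies 5.7 kcal/mol above that of the 4-pyridyl member.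

For the transition states, bond orders are Wiberg bond orders in the IAO basis and charges are IAO charges, at B3LYP-D3(BJ)/def2-SVP. We ask of each member in turn how B4-O1 and B4-C5 stand at its saddle point. B4-O1 is further along than B4-C5 at the transition state of the 1,3-dioxolan-2-yl member. Turning to the 4-pyridyl ring on the board, at the transition state of the 4-pyridyl member, B4-C5 is less advanced than B4-O1. Where along the path do these saddle points stand? The transition state is central in both members. And what of the progress of the bonds, the charges on B4, C5 and O1, and the evenness of the bond changes? The two members are about the same in the mean share of their change in bond order that the two forming and breaking bonds have made, the charge on B4, the charge on C5, the charge on O1 and the synchronicity, all at the transition state.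

At the end of the path we draw `C=C(OB(CC)CC)C1OCCO1` and `C=C(OB(CC)CC)c1ccncc1`, each with boron now on oxygen. The reaction energy in electronic energy between the reactant and the product, each at its lowest located minimum at ωB97M-V/def2-TZVP//B3LYP-D3(BJ)/def2-SVP in the gas phase for the 4-pyridyl member, -16.5 kcal/mol, is lower than that for the 1,3-dioxolan-2-yl member, -14.9 kcal/mol. Last we return to the barriers, where the barrier in electronic energy above the reactant at its lowest located minimum at B3LYP-D3(BJ)/def2-SVP in the gas phase for the 1,3-dioxolan-2-yl member, 15.7 kcal/mol, is higher than that for the 4-pyridyl member, 9.0 kcal/mol.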